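On seeing `CC#COC` next to `O=C=O`, the forecaster pictured an insertion done in a single cyclic act. Read off the drawn structures, the job is this: `CC#[C:4][O:9]C.O=[C:8]=[O:6]>>CC#[C:4][O:6][C:8](=O)[O:9]C`. The new bond C8-O9 forms, the new bond O6-C4 forms, and the old bond O9-C4 breaks. The four labelled atoms make up a ring of four at the saddle point, and the product is the one molecule `CC#COC(=O)OC`.

The forecaster reasoned that a four-centre exchange gives poor overlap for all the changing bonds at once. It thought that the carbon dioxide would have to bend and that O9 would have to take on a third partner. The forecaster judged the ether bond to the alkyne carbon to be strong, and it expected the cost of cutting it to go uncompensated. It reasoned that the methyl group on O9 would help that oxygen attack C8, but it expected the help to weigh little against an uncatalysed cyclic process. From all this the forecaster expected a high barrier.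

On geometry, the forecaster thought that O9 should be the better nucleophile and C8 a strong electrophile. It therefore expected the contact between those two to be the tighter one at the saddle point. The forecaster argued that a weakly basic oxygen attacking an alkyne carbon should give the longer contact. Both new bonds were expected to stand stretched beyond their final lengths. The forecaster assumed the overall change to be about thermoneutral, so it expected a central transition state.

Now the geometry of the saddle point. The calculation gives 1.51 Å for C8-O9 and 1.66 Å for O6-C4 and 1.59 Å for O9-C4 at the transition state. A word on terms: by bond order is meant the Wiberg bond order in the IAO basis, by charge the IAO charge, at B3LYP-D3(BJ)/def2-SVP on the data set's geometries. For the two new bonds the calculation gives a bond order of 0.71 for C8-O9 at the transition state and a bond order of 0.58 for O6-C4. The bond that breaks shows a bond order of 0.61 for O9-C4, and the carbon dioxide bond inside the ring shows a bond order of 1.29 for C8-O6. On how far each has changed: C8-O9 has made 65% of its change in bond order, O6-C4 has made 54% of its change in bond order, and O9-C4 has made 46% of its change in bond order. As a mean, the three forming and breaking bonds have made 55% of their change in bond order on average, and the calculation gives a synchronicity of 0.91 at the transition state. The charges in the ring come out as 0.66 e on C8 at the transition state and -0.34 e on O6.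

Next the energies, with the convention stated once: energies are given in electronic energy at B3LYP-D3/TZVP in the gas phase, unless something else is named, and a barrier is counted from the separate reactants, each as the data set optimised it on its own. The RGD1 data set reports no path followed from this saddle point at a DFT level; it assigned the saddle point to this reaction with a trained classifier; the energies, at B3LYP-D3/TZVP, are the set's own, and the bond orders and charges are ours, at B3LYP-D3(BJ)/def2-SVP on the set's geometries. For the forward direction the calculation gives a barrier in electronic energy at B3LYP-D3/TZVP in the gas phase (above the separate reactants, each as the data set optimised it on its own) that comes to 75.2 kcal/mol. Between the two sides it gives a 10.5 kcal/mol reaction energy in electronic energy at B3LYP-D3/TZVP in the gas phase (between the molecules of the two sides, each as the data set optimised it on its own). At this level the calculation thus puts the reaction further uphill than the roughly thermoneutral change that was forecast. For the way back it gives a reverse barrier in electronic energy at B3LYP-D3/TZVP in the gas phase (above the product as the data set optimised it on its own) that comes to 64.7 kcal/mol.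

That leaves the verdicts, item by item. On the barrier: the blind forecast of 42.0 kcal/mol for the barrier in electronic energy at B3LYP-D3/TZVP in the gas phase (above the separate reactants, each as the data set optimised it on its own) came out 33.2 kcal/mol too low. On the bond from the ether oxygen to the carbon dioxide carbon: the blind forecast of 1.80 Å for C8-O9 at the transition state came out 0.29 Å too long. On the bond from the carbon dioxide oxygen to the alkyne carbon: the forecast of 1.95 Å for O6-C4 came out 0.29 Å too long. On the position of the saddle point: the blind forecast that the transition state would be central holds: this is a central transition state.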